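`Brc1ccc([C:3]2=[CH:2][CH2:5][S:7][CH:6]=[CH:8]2)cc1`

Note to self: read the drawing before anything else. A para-bromophenyl group sits on C3, and it is the one substituent on the ring. C2 and C8 flank C3, each carrying one hydrogen. C5 is the saturated ring carbon, a methylene bonded to C2 on one side and to S7 on the other. S7 is also bonded to C6. The ring as drawn has six atoms, one of them sulfur. Its two double bonds are C2-C3 and C6-C8, and they meet the aryl-bearing carbon from either side.

The reaction as drawn: `Brc1ccc([C:3]2=[CH:2][CH2:5][S:7][CH:6]=[CH:8]2)cc1>>Brc1ccc(/[C:3]([CH:2]=[CH2:5])=[CH:8]/[CH:6]=[S:7])cc1`

Reading across, S7-C5 breaks. S7-C6 rises to a double bond. C5-C2 rises to a double bond, which leaves C5 as a terminal methylene. C3-C8 rises to a double bond as well. C2-C3 drops to a single bond, and C6-C8 drops to a single bond. The aryl group stays on C3, now in the middle of an open chain that ends at S7.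

As drawn, from left to right, this step is a six-electron ring opening of a 2H-thiopyran, in which the bond from sulfur to the saturated ring carbon breaks, to an open-chain thiocarbonyl compound with a cis middle double bond.

The forecaster reasoned that no intermediate was plausible, so the path should run in one stage through a single transition state. The new carbon-sulfur double bond was expected to be a weak one with poor overlap. The forecaster concluded that the open chain should lie well above the ring. A step that climbs like this should have a transition state resembling the open chain, so a late one was expected. The forecaster argued that the uphill energy balance would push the barrier up.

Now the path itself. The setting, unless another is named: electronic energy, B3LYP-D3(BJ)/def2-SVP, the gas phase, with a barrier measured from the minimum at the reactant end of the path. Bond orders are Wiberg bond orders in the IAO basis and charges are IAO charges.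

Where on the path does S7-C5 go through the middle of its change? S7-C5 reaches half of its change at 46% of the stretch of the path in which the bonds change.

Stay with S7-C5 for the next point. The point at 49% of the stretch of the path in which the bonds change has an electronic energy at B3LYP-D3(BJ)/def2-SVP in the gas phase of 21.7 kcal/mol above the minimum at the reactant end of the path, with 2.44 Å for S7-C5 (bond order 0.49).

Where does the transition state lie? 67% of the stretch of the path in which the bonds change lies before the transition state.

How high is that saddle point? The calculation gives a barrier that comes to 30.8 kcal/mol above the minimum at the reactant end of the path, in electronic energy at ωB97M-V/def2-TZVP//B3LYP-D3(BJ)/def2-SVP in the gas phase. Alongside it stands a barrier that comes to 22.7 kcal/mol above the minimum at the reactant end of the path, in electronic energy at B3LYP-D3(BJ)/def2-SVP in the gas phase. The blind forecast of 32.0 kcal/mol for the barrier in electronic energy above the minimum at the reactant end of the path at B3LYP-D3(BJ)/def2-SVP in the gas phase lies 9.3 kcal/mol over the calculated value.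

As for the position of the saddle point, the blind forecast that the transition state would be late holds: judged by how far the bond change has come at the transition state, 77% (under 40% early, over 60% late), the transition state is late; the per cent of the stretch says where it lies on the way, which is another measure.

The blind forecast that the path would run in one stage holds: along the path the bonds change in one stage.

Back to S7-C5. The point at 98% of the stretch of the path in which the bonds change has an electronic energy at B3LYP-D3(BJ)/def2-SVP in the gas phase of 21.9 kcal/mol above the minimum at the reactant end of the path, with 2.91 Å for S7-C5 (bond order 0.12). For the step as drawn, the calculation arrives at a reaction energy that comes to 21.0 kcal/mol between the minima at the two ends of the path, in electronic energy at B3LYP-D3(BJ)/def2-SVP in the gas phase.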